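`CC[N+:8](=[CH2:9])[O-:3].C[CH:7]=[CH2:1]`

Let me read the drawing. The nitrone has an ethyl group on N8. N8 also holds O3 by a single bond and C9 by a double bond. C9 is a methylene end. The alkene has a methyl group on C7, and C1 is its methylene end. Here is the step: `CC[N+:8](=[CH2:9])[O-:3].C[CH:7]=[CH2:1]>>CC[N:8]1[CH2:9][C@@H:7](C)[CH2:1][O:3]1`. As drawn, from left to right, this step is a 1,3-dipolar cycloaddition of a nitrone to an alkene.

By bond order is meant the Wiberg bond order in the IAO basis. Now I list the changes in the drawing. C9-C7 forms. O3-C1 forms. C9-N8 drops to a single bond. C7-C1 drops to a single bond. That gives me two new bonds. The drawing fixes the pairing: C9 meets C7, and O3 meets C1. The ethyl group stays on N8. The methyl group stays on C7. In the product C7 is bonded to both C9 and C1. I walk the ring once: N8, C9, C7, C1, O3, back to N8. Five atoms. N8 is drawn with a positive formal charge and O3 with a negative one. In the product neither carries a charge. The methyl group is the reference group on the alkene, and this path is the exo one. The path runs in one stage. That is the path I follow.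

Now I need a yardstick for energies. What follows is electronic energy at B3LYP-D3(BJ)/def2-SVP in the gas phase, with each barrier counted from the complex of the two partners, wherever nothing else is named. I take a point on the path and look at C9-C7 and O3-C1. 25% into the stretch of the path in which the bonds change, the electronic energy at B3LYP-D3(BJ)/def2-SVP in the gas phase stands at 10.8 kcal/mol above the complex of the two partners; C9-C7 is 2.48 Å long (bond order 0.13), O3-C1 is 2.38 Å long (0.13).

How high is the top of the path? The calculation gives a barrier that comes to 15.8 kcal/mol above the complex of the two partners, in electronic energy at B3LYP-D3(BJ)/def2-SVP in the gas phase. Right beside it stands a barrier that comes to 18.6 kcal/mol above the complex of the two partners, in electronic energy at ωB97M-V/def2-TZVP//B3LYP-D3(BJ)/def2-SVP in the gas phase.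

Where does the transition state lie? The transition state comes at 49% of the stretch of the path in which the bonds change.

What share of their change in bond order have the two forming bonds made there? The two forming bonds have made 39% of their change in bond order at the transition state, on average: by that measure (under 40% early, over 60% late) it is early; where it lies on the way, in per cent of the stretch, is another measure.

I go on along the path and look again at C9-C7 and O3-C1. 98% into the stretch of the path in which the bonds change, the electronic energy at B3LYP-D3(BJ)/def2-SVP in the gas phase stands at 15.7 kcal/mol below the complex of the two partners; C9-C7 is 1.60 Å long (bond order 0.94), O3-C1 is 1.61 Å long (0.87). From the point at 98% of that stretch the energy has 7.3 kcal/mol yet to fall to the minimum at the product end of the path. The calculation finds a reaction energy that comes to -23.0 kcal/mol between the minima at the two ends of the path, in electronic energy at B3LYP-D3(BJ)/def2-SVP in the gas phase.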